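`C[C@@H]1[C@@H](C=O)[C@@H:3]2[CH:4]=[N:7][C@H:2]1[N:9]=[N:8]2>>C[C@@H]1[C@@H](C=O)[CH:3]=[CH:4][N:7]=[CH:2]1.[N:8]#[N:9]`

`C[C@@H]1[C@@H](Sc2ccccc2)[C@@H:3]2[CH:4]=[N:7][C@H:2]1[N:9]=[N:8]2>>C[C@@H]1[C@@H](Sc2ccccc2)[CH:3]=[CH:4][N:7]=[CH:2]1.[N:8]#[N:9]`

The pair shown is made of two reactions of a single class: each time, from left to right as drawn, a retro-Diels-Alder loss of dinitrogen from the bridged adduct of an azine and an alkene or allene.

Both the formyl member and the phenylthio member start from the same bicyclic skeleton. The bridgehead carbons C2 and C3 are joined by three bridges of two atoms each: N9 and N8, double-bonded to each other; N7 and C4, also double-bonded to each other; and two saturated ring carbons. One of these carbons is bonded to C2 and carries a methyl group; the other is bonded to C3 and carries the varied group. The right-hand side of each reaction holds two molecules: dinitrogen, made of N8 and N9, and a monocyclic product. That product has a six-membered ring. Its ring atoms are C2, N7, C4, C3 and the two saturated ring carbons. Two bonds break: C3-N8 and N9-C2. N8-N9 rises to a triple bond. C3-C4 rises to a double bond, C2-N7 rises to a double bond, and N7-C4 drops to a single bond. The changed group is the substituent on the saturated ring carbon bonded to C3: a formyl group in the formyl member, attached through its carbonyl carbon, and a phenylthio group in the phenylthio member, attached through sulfur. On the left-hand side, this group's ring carbon stands next to C3, an atom whose bond to N8 breaks. On the right-hand side, the same ring carbon stands next to the new double bond C3-C4.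

The four numbers rest on the structures optimised in the gas phase; which member has the lower, that is the more negative, reaction energy is said only for differences above 1.0 kcal/mol; what is compared throughout is the electronic reaction energy at B3LYP-D3(BJ)/def2-SVP; either member's reaction energy is a difference between the separate, relaxed molecules of the two sides: right-hand side less left-hand side.

In the gas phase the reaction energy of the formyl member is -30.9 kcal/mol and that of the phenylthio member -31.4 kcal/mol; the two differ by 0.5 kcal/mol: too close to call.

Taken in a conductor-like polarizable continuum model of acetonitrile, the reaction energy is -27.9 kcal/mol in the formyl member's case and -29.5 kcal/mol in the phenylthio member's; the two differ by 1.6 kcal/mol, with the phenylthio member the lower.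

On paper, the phenylthio member's reaction forwards and the formyl member's backwards add up to an exchange, whose energy is the phenylthio member's reaction energy less the formyl member's.

As the medium changes, the formyl member's reaction energy shifts by +3.0 kcal/mol, the phenylthio member's by +1.9 kcal/mol; the difference was -0.5 kcal/mol and becomes -1.6 kcal/mol: a change of 1.1 kcal/mol.

Within the class (416 counted pairs from 385 reactions), a pair's difference changes by a median of 0.3 kcal/mol, against 2.4 kcal/mol for a reaction energy alone, both as sizes; in eight pairs out of ten the change is 0.7 kcal/mol or less; of 191 pairs with a lower member in the gas phase, that member is still the lower in the conductor-like model of acetonitrile in 157, the other one in none, and the call is too close in 34; this pair is one of the pairs counted for the class.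

If a pair is a new one of this class, the difference in the gas phase is kept as the estimate in the conductor-like model of acetonitrile, with 0.7 kcal/mol either way covering eight cases out of ten; of the 191 ranked pairs the ranking survives in 157; a difference changes by 0.3 kcal/mol in the median, a reaction energy on its own shifts by 2.4 kcal/mol: at least twice as much; agreement between the two settings is counted; the accuracy of the continuum model is a separate matter.

The rule, applied to this pair, misses by 1.1 kcal/mol, outside the 0.7 kcal/mol allowed; and a ranking is possible in the conductor-like model of acetonitrile (the phenylthio member lower) but not in the gas phase.

How often such an estimate holds was counted on some computed cases of the class; for further cases it may hold less often.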